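In `COC(=O)[C:3]1=[CH:4][C@@:9](C)([C:6](=O)OC)[CH:1]=[CH:5]1>>COC(=O)[C:3]1=[CH:5][C@H:1]([C:6](=O)OC)[C:9](C)=[CH:4]1`, the reactant is a five-membered carbon ring whose saturated atom, C9, bears a methyl group and a methyl ester group attached through its carbonyl carbon C6. The ring neighbours of C9 are C4 and C1, each with one hydrogen; C5, also with one hydrogen, links C1 to C3, and C3 bears another methyl ester group. The ring double bonds are C3-C4 and C1-C5. As drawn, from left to right, this step is a [1,5]-sigmatropic shift of an acyl group around a cyclopentadiene ring. The bond C6-C9 breaks and the new bond C6-C1 forms. In the same step, C9-C4 rises to a double bond and C5-C3 rises to a double bond, C1-C5 drops to a single bond and C3-C4 drops to a single bond. The saturated ring atom of the product is now C1, which bears one hydrogen and the ester group of C6, while C9 bears the methyl group as its one substituent. In this class one molecule passes through the saddle point; its barriers here are measured from the reactant at its lowest located minimum, at B3LYP-D3(BJ)/def2-SVP, gas phase, on that level's own geometries and harmonic frequencies. Vibrations keep half a quantum each even at absolute zero: the zero-point energy; its change on the way to the saddle point goes into the barrier. This step's barrier goes from 28.2 kcal/mol in electronic energy to 26.8 kcal/mol with zero-point energy: by -1.4 kcal/mol. 222 steps of the class are counted: their median correction is -1.3 kcal/mol, and four of five run from -1.5 kcal/mol to -0.9 kcal/mol; this step's correction lies inside that range. The rule to carry over: electronic barrier less 1.3 kcal/mol gives the barrier with zero-point energy, within 0.4 kcal/mol for at least four in five counted steps. The rule's answer for this step is 26.9 kcal/mol, the calculated barrier 26.8 kcal/mol; they part by 0.1 kcal/mol: inside the margin.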